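What has to happen in `Clc1ccc(/[CH:8]=[S+:7]/[O-:5])cc1.c1cc([C:6]#[CH:9])co1>>Clc1ccc([C@@H:8]2[S:7][O:5][C:6](c3ccoc3)=[CH:9]2)cc1`, and how high is the barrier to it?

Start with the bonds. C8-C9 and O5-C6 have to be made, and these are the two new bonds of the step. No bond has to break: C8-S7 drops to a single bond, and C9-C6 drops to a double bond.

Now look at where those atoms sit. In `[O-:5]/[S+:7]=[CH:8]/c1ccc(Cl)cc1`, C8 carries one hydrogen and the chlorophenyl ring and is double-bonded to S7, which bears a formal positive charge. O5 is singly bonded to S7 and bears a formal negative charge. That gives a chain of three atoms, O5, S7 and C8, with oxygen at one end and carbon at the other.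

In `[CH:9]#[C:6]c1ccoc1`, the triple bond joins C6, which carries the furan ring, to C9, the terminal carbon with its one hydrogen. Each end of the chain meets one end of the triple bond: O5 goes to C6, and C8 goes to C9.

Follow the atoms around the product `Clc1ccc([C@H:8]2[CH:9]=[C:6](c3ccoc3)[O:5][S:7]2)cc1`. C8 is joined to S7 and C9, S7 to O5, O5 to C6, and C6 to C9, so a ring of five atoms closes. S7 now has single bonds to C8 and O5, and the formal charges are gone. C8 has become a stereocentre with four different substituents: its hydrogen, the chlorophenyl ring, S7 and C9. C6 still carries the furan ring, and C9 keeps its hydrogen. The chlorophenyl ring and the furan ring come through as drawn.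

At the saddle point, the reacting atoms form a ring of five atoms.

Each number in a solvent rests on single points at the gas-phase geometries, in electronic energy at B3LYP-D3(BJ)/def2-SVP, and is set against the gas phase; the barrier is counted from the complex of the two partners; up to 0.5 kcal/mol counts as about the same.

The calculation finds a barrier of 17.2 kcal/mol in the gas phase.

The conductor-like model raises the barrier by 1.3 kcal/mol in acetonitrile and raises it by 0.7 kcal/mol in toluene.

SMD raises the barrier by 0.8 kcal/mol in acetonitrile and raises it by 0.3 kcal/mol in toluene: the second counts as about the same as in the gas phase.

For each solvent the two continuum models, the conductor-like one and SMD, give barriers within 0.5 kcal/mol of each other.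

Charges are IAO charges.

The labelled atoms are O5, S7 and C8 of the three-atom chain and C6 and C9 of the triple bond as drawn, and at them C8-C9 and O5-C6 form, C8-S7 drops to a single bond and C9-C6 drops to a double bond.

At the transition state the labelled atoms bear 0.26 e less charge, signs aside, than at the reactant end of the path.

Of every 100 steps computed alike whose labelled atoms bear over 0.10 e less charge, signs aside, at the transition state, acetonitrile in the conductor-like model lowers the barrier in 31, leaves it about the same in 36 and raises it in 33: this step is one of the 33 with the higher barrier; in SMD acetonitrile raises this step's barrier.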